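`C/[CH:5]=[CH:8]/[CH:6]=[CH2:4].O=[N+]([O-])[C:3]#[C:1]C(F)(F)F>>C[C@@H:5]1[CH:8]=[CH:6][CH2:4][C:3]([N+](=O)[O-])=[C:1]1C(F)(F)F`

`N#C/[CH:5]=[CH:8]/[CH:6]=[CH2:4].O=[N+]([O-])[C:3]#[C:1]C(F)(F)F>>N#C[C@@H:5]1[CH:8]=[CH:6][CH2:4][C:3]([N+](=O)[O-])=[C:1]1C(F)(F)F`

Read from left to right, both reactions drawn here are of one class: each is a Diels-Alder reaction with an alkyne as the dienophile.

One change separates the two drawings: the group on C5 is a methyl group in the methyl member and a cyano group in the cyano member. The rest of the drawing is the same in both. The diene is a chain of four carbons, C4, C6, C8, C5, with double bonds C4-C6 and C8-C5 joined by the single bond C6-C8. C4 is a bare methylene end; C5, the other end, carries one hydrogen and the varied group. The partner in both members is one alkyne: triple bond C3-C1, a nitro group on C3, a trifluoromethyl group on C1.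

Bonds, told once for both: C4-C3 forms and C5-C1 forms, so the two diene ends join the two alkyne carbons and a ring closes. No pair of bonded atoms comes apart in the drawing. Inside the old skeletons, C6-C8 rises to a double bond, C4-C6 drops to a single bond, C8-C5 drops to a single bond, and C3-C1 goes from triple to double.

Note the position: the varied group stands directly on a reacting atom. That atom is C5, the carbon that takes the new bond C5-C1.

Products: each is a six-membered carbon ring, running C5, C8, C6, C4, C3, C1, with ring double bonds C6-C8 and C3-C1. C4 is now a ring methylene, the nitro group stays on C3, the trifluoromethyl group stays on C1, and C5 is a saturated stereocentre bearing hydrogen plus the methyl group or the cyano group.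

One set of geometries, from B3LYP-D3(BJ)/def2-SVP, serves both levels; the kind of energy and the medium stay the same throughout: electronic energy, in the gas phase; gaps of 1.0 kcal/mol or less are left uncalled; a barrier means, for both members, the height above the separated molecules.

At M06-2X/def2-TZVP, the methyl member has a barrier of 8.1 kcal/mol and the cyano member one of 13.2 kcal/mol: the methyl member has the lower barrier, by 5.1 kcal/mol.

At ωB97M-V/def2-TZVP the calculation gives 8.5 kcal/mol for the methyl member and 13.4 kcal/mol for the cyano member: the two lie 4.9 kcal/mol apart, and the methyl member has the lower barrier.

With the change of level the methyl member's barrier moves by +0.4 kcal/mol and the cyano member's by +0.2 kcal/mol; the cyano member's barrier less the methyl member's makes a gap of +5.1 kcal/mol before the change and of +4.9 kcal/mol after, a move of 0.2 kcal/mol.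

Among 248 counted pairs that 278 reactions of the class form, a single barrier moves by a median of 0.4 kcal/mol, the gap of a pair by a median of 0.2 kcal/mol, signs left aside; eight of ten gaps stay within 0.4 kcal/mol; the order that is called at M06-2X/def2-TZVP, in 150 pairs, stands at ωB97M-V/def2-TZVP in 142, is turned round in none and is too close to call in 8; this pair is one of those counted.

As for a further pair of this class, the gap at ωB97M-V/def2-TZVP is usually found within 0.4 kcal/mol of the gap at M06-2X/def2-TZVP; the barriers themselves move at least twice as far: 0.4 kcal/mol in the median against 0.2 kcal/mol; these numbers leave aside how near either level comes to the truth.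

With 0.2 kcal/mol, the move of this pair's gap lies within the allowance of 0.4 kcal/mol; and the order stands: the lower barrier is the methyl member's at M06-2X/def2-TZVP and at ωB97M-V/def2-TZVP.

How often such an estimate holds was counted on some computed cases of the class; for further cases it may hold less often.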